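`[CH:5]#[N+:9][O-:7].C[CH:1]=[S:6]>>C[C@@H:1]1[O:7][N:9]=[CH:5][S:6]1`

`Br[C:5]#[N+:9][O-:7].C[CH:1]=[S:6]>>C[C@@H:1]1[O:7][N:9]=[C:5](Br)[S:6]1`

As drawn, from left to right, either reaction is a 1,3-dipolar cycloaddition of a nitrile oxide to a thiocarbonyl group.

One change separates the two: the hydrogen member has a hydrogen atom on C5 of the nitrile oxide, and the bromo member has a bromine atom there. The varied group sits directly on a reacting atom, C5, which gets a new bond. In both nitrile oxides, C5 is triple-bonded to N9, and N9 carries O7, with a formal plus charge on N9 and a formal minus charge on O7. The partner is the same in both members: thioacetaldehyde, with C1 double-bonded to S6 and a methyl group on C1. Two new bonds form in both reactions, C5-S6 and O7-C1. Nothing breaks outright: C5-N9 drops to a double bond and S6-C1 drops to a single bond. Each product is a five-membered ring running C1, O7, N9, C5, S6, with the methyl group on C1 and the varied group still on C5.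

Both levels are asked on one set of geometries, optimised at B3LYP-D3(BJ)/def2-SVP; a barrier means, for both members, the height above the separated molecules; all barriers here are electronic energies in the gas phase; at 1.0 kcal/mol or less a gap counts as too close to call.

The hydrogen member's barrier stands at 6.7 kcal/mol and the bromo member's at 4.6 kcal/mol at M06-2X/def2-TZVP; the gap is 2.1 kcal/mol, and the lower barrier is the bromo member's.

At ωB97M-V/def2-TZVP the barrier is 5.0 kcal/mol for the hydrogen member and 2.2 kcal/mol for the bromo member; the gap is 2.8 kcal/mol, and the lower barrier is the bromo member's.

The barriers move by -1.7 kcal/mol for the hydrogen member and by -2.4 kcal/mol for the bromo member between M06-2X/def2-TZVP and ωB97M-V/def2-TZVP; taken as the bromo member's barrier less the hydrogen member's, the gap is -2.1 kcal/mol at M06-2X/def2-TZVP and -2.8 kcal/mol at ωB97M-V/def2-TZVP, a move of 0.7 kcal/mol.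

With 50 pairs of 46 reactions of this class counted, a single barrier moves by a median of 2.2 kcal/mol, the gap of a pair by a median of 0.3 kcal/mol, signs left aside; eight of ten gaps keep within 0.7 kcal/mol; where the gap is called at M06-2X/def2-TZVP, in 31 pairs, the order holds at ωB97M-V/def2-TZVP in 31, turns in none and is too close to call in none; this pair is among those counted.

With a further pair of the class in view, the gap at M06-2X/def2-TZVP carries over to ωB97M-V/def2-TZVP as it is, within 0.7 kcal/mol in eight cases of ten; a barrier by itself moves by 2.2 kcal/mol in the median, at least twice as far as a gap (0.3 kcal/mol); these numbers leave aside how near either level comes to the truth.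

Here the gap moves by 0.7 kcal/mol and so lies within the 0.7 kcal/mol that eight of ten keep; and the order stands: the lower barrier is the bromo member's at M06-2X/def2-TZVP and at ωB97M-V/def2-TZVP.

How often such an estimate holds was counted on some computed cases of the class; for further cases it may hold less often.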